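The task is to follow this step from its reactant end to its product end, and to state where the transition state lies and how the bonds change along the way: `O=[c:6]1[o:4][n:1][c:7](-[c:3]2cccc(-c3ccccn3)c2)[o:2]1>>O=[C:6]=[O:4].c1ccc(-c2ccc[c:3]([N:1]=[C:7]=[O:2])c2)nc1`.

As drawn, from left to right, this step is a loss of carbon dioxide from a dioxazolone to an isocyanate (the Lossen type).

The reactant `O=[c:6]1[o:4][n:1][c:7](-[c:3]2cccc(-c3ccccn3)c2)[o:2]1` is built on a five-membered ring with an exocyclic carbonyl oxygen. In that ring, C6 carries the carbonyl oxygen and is bonded to O2 and O4, while N1 stands between O4 and C7. C7 also carries the aryl group through C3, a carbon of a benzene ring that has a pyridine ring at its meta position. On the other side of the arrow stand carbon dioxide, `O=[C:6]=[O:4]`, and the isocyanate `[O:2]=[C:7]=[N:1][c:3]1cccc(-c2ccccn2)c1`. In the isocyanate C3 is bonded to N1, and N1 is bonded to C7, which carries O2. C6 leaves with O4 and the carbonyl oxygen. One bond forms and three break: C3-N1 forms, and C3-C7, N1-O4 and C6-O2 break. C7-O2 gains double-bond character, and so does O4-C6.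

Bond orders are Wiberg bond orders in the IAO basis and charges are IAO charges. Unless something else is named, an energy here is an electronic energy at B3LYP-D3(BJ)/def2-SVP in the gas phase and a barrier is counted from the minimum at the reactant end of the path. In the calculation, with C3 and N1 as the atoms to watch, the point at 1% of the stretch of the path in which the bonds change has an electronic energy at B3LYP-D3(BJ)/def2-SVP in the gas phase of 10.6 kcal/mol above the minimum at the reactant end of the path, with 2.40 Å for C3-N1 (bond order 0.01), 1.50 Å for C3-C7 (0.99), 1.46 Å for N1-O4 (0.95), 1.48 Å for C6-O2 (0.87).

Where does the transition state lie? The transition state is reached at 35% of the stretch of the path in which the bonds change. The computed climb comes out as a barrier of 42.3 kcal/mol in electronic energy above the minimum at the reactant end of the path at B3LYP-D3(BJ)/def2-SVP in the gas phase. Beside it stands a barrier of 45.2 kcal/mol in electronic energy above the minimum at the reactant end of the path at ωB97M-V/def2-TZVP//B3LYP-D3(BJ)/def2-SVP in the gas phase.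

How far have the forming and breaking bonds come there? At the transition state the four forming and breaking bonds stand, on average, at 45% of their change in bond order; under 40% counts as early and over 60% as late, so it is central; the per cent of the stretch measures something else, the place on the way. Which has come further at the transition state, C3-N1 or N1-O4? At the transition state, N1-O4 is further along than C3-N1. And C6-O2 set against C3-C7? C6-O2 is further along than C3-C7 at the transition state. And the two bonds at C3? At the transition state, C3-C7 and C3-N1 are about equally far along.

Do the bonds change together or one after the other? Along the path C3-N1 lags behind N1-O4, and along the path C3-C7 lags behind C6-O2. Bond by bond, by what point of the stretch has each made its change? C6-O2 has made half of its change by 19% of the stretch of the path in which the bonds change, and N1-O4 has made half of its change by 28% of that stretch. For the two bonds at C3, C3-N1 has made half of its change by 58% of that stretch, and C3-C7 has made half of its change by 59% of that stretch. The path runs in one stage.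

The atom to look at now is C3, and the point at 74% of the stretch of the path in which the bonds change has an electronic energy at B3LYP-D3(BJ)/def2-SVP in the gas phase of 4.8 kcal/mol above the minimum at the reactant end of the path, with 1.57 Å for C3-N1 (bond order 0.78), 1.79 Å for C3-C7 (0.28), 2.55 Å for N1-O4 (0.00), 2.46 Å for C6-O2 (0.02). From the point at 74% of that stretch the energy has 50.1 kcal/mol yet to fall to the minimum at the product end of the path. The step as a whole has a reaction energy of -45.3 kcal/mol in electronic energy between the minima at the two ends of the path at B3LYP-D3(BJ)/def2-SVP in the gas phase.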